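Student: Which bonds have to be made and broken in `C=C/[CH:1]=[N+:3](\C)[CH2-:4].C[C:5]#[C:2]C(F)F>>C=C[C@H:1]1[N:3](C)[CH2:4][C:5](C)=[C:2]1C(F)F`, and what does the barrier of this step come to?

Tutor: Two bonds have to be made, C1-C2 and C4-C5, and what has to break is one bond of the double link C1-N3 and one bond of the triple link C2-C5. The step drawn here, read from left to right, is a 1,3-dipolar cycloaddition of an azomethine ylide to an alkyne. The ylide is a chain of three atoms. C1 carries one hydrogen and a vinyl group and is drawn double-bonded to N3, N3 carries a methyl group and the formal positive charge, and C4 is a methylene end with the formal negative charge. The alkyne has a methyl group on C5 and a difluoromethyl group on C2. What is new in the product is a ring of five atoms, closed by C1-C2 and C4-C5, with its double bond between C2 and C5 and both formal charges gone: C1 is a stereocentre bearing the vinyl group, and N3 is a neutral ring nitrogen. Both barriers are electronic energies in the gas phase, counted from the complex of the two partners, on geometries from B3LYP-D3(BJ)/def2-SVP. +0.7 kcal/mol: by so much this step's barrier moves from B3LYP-D3(BJ)/def2-SVP, 5.3 kcal/mol, to B3LYP-D3(BJ)/def2-TZVP, 6.0 kcal/mol. Computed alike, 37 steps of its class show a median move of +0.7 kcal/mol; between +0.2 kcal/mol and +1.1 kcal/mol fall eight of ten moves: this step lies inside that span. For a next step computed alike expect the barrier at B3LYP-D3(BJ)/def2-TZVP within 0.5 kcal/mol of its barrier at B3LYP-D3(BJ)/def2-SVP plus the class's median: of the steps counted, eight of ten or more bear that out. If nothing is added, this step's barrier at B3LYP-D3(BJ)/def2-SVP is 0.7 kcal/mol off the one at B3LYP-D3(BJ)/def2-TZVP; the sum with the median is 6.0 kcal/mol, 0.0 kcal/mol the distance left: within the allowance. None of the 37 steps counted is this step.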